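Start with what sits at the atoms that change: in `N#C[C:4]1=[C:6](C#N)[C@@:2]2(C=O)[CH:7]=[CH:5][C@@H:11]1[CH2:9][CH2:3]2>>N#C[c:4]1[c:6](C#N)[c:2](C=O)[cH:7][cH:5][cH:11]1.[CH2:9]=[CH2:3]`, C2 carries an aldehyde group, C11 a hydrogen, and C3 and C9 two hydrogens each. As drawn, from left to right, this step is a retro-Diels-Alder loss of an alkene from a bicyclooctadiene to an arene. The reactant, `N#C[C:4]1=[C:6](C#N)[C@@:2]2(C=O)[CH:7]=[CH:5][C@@H:11]1[CH2:9][CH2:3]2`, is one bicyclic molecule in which C2 and C11 are the bridgeheads, joined by three bridges of two carbons each. One bridge is C6 and C4, drawn with a double bond between them, each bearing a cyano group, with C6 bonded to C2 and C4 bonded to C11. Another is C7 and C5, also double-bonded, each with one hydrogen, C7 on C2 and C5 on C11. The remaining bridge is the saturated pair C3 and C9, with C3 on C2 and C9 on C11. Two bonds break: C2-C3 and C11-C9. C9-C3 rises to a double bond, and those two carbons make up the ethylene of the product side, `C=C`. C2, C6, C4, C11, C5 and C7 make up the benzene ring of `N#C[c:4]1[cH:11][cH:5][cH:7][c:2](C=O)[c:6]1C#N`, with the aldehyde group on C2, flanked by the cyano group on C6 and the hydrogen on C7; the other cyano group is on C4. By reaction energy is meant the difference between the separate, relaxed molecules of the two sides; the comparison is of electronic energies in the gas phase; only the level of the energy changes: the geometries are those of B3LYP-D3(BJ)/def2-SVP. This step's reaction energy is -0.9 kcal/mol at B3LYP-D3(BJ)/def2-SVP and 3.3 kcal/mol at ωB97M-V/def2-TZVP: the reaction energy shifts by +4.2 kcal/mol; so the reaction energy changes sign with the level. In this class, with 149 steps counted, the median shift is +3.6 kcal/mol, with eight of ten between +2.4 kcal/mol and +5.3 kcal/mol; this step is among those counted and lies inside that span. For a further step of this class, the reaction energy at ωB97M-V/def2-TZVP is estimated as the one at B3LYP-D3(BJ)/def2-SVP plus 3.6 kcal/mol, give or take 1.7 kcal/mol, as far as that span reaches from the median; it is the shift's spread that the margin measures: how near either level comes to the true value is another matter. Applied to this step, the rule turns -0.9 kcal/mol into 2.7 kcal/mol (plus 3.6 kcal/mol), where ωB97M-V/def2-TZVP gives 3.3 kcal/mol; the difference, 0.6 kcal/mol, is inside the margin.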